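`C=[C:5](/[CH:6]=[CH:4]\C)[CH2:9][NH2:8]`

Six atoms form the ring in which everything happens: H8, N8, C9, C5, C6 and C4. In `C=[C:5](/[CH:6]=[CH:4]\C)[CH2:9][NH2:8]` the amine hydrogen H8 is handed across to the diene end C4, the bond C9-C5 breaks, and the molecule comes apart into `C=N` and the allene `C=C=CCC`. The whole step reads `C=[C:5](/[CH:6]=[CH:4]\C)[CH2:9][NH2:8]>>[NH:8]=[CH2:9].C=[C:5]=[CH:6][CH2:4]C`.

The one change is made on C9. In the hydrogen member C9 is a methylene carbon; in the amino member, `C=C(/C=C\C)C(N)N`, it carries a second amino group, and the nitrogen fragment leaves as `[H]/N=C/N`. The new group sits directly on an atom that gives up a bond. What does that do to the barrier, and which of the three bonds at the transition state feels it?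

A word on conventions: energies are given in electronic energy at ωB97M-V/def2-TZVP//B3LYP-D3(BJ)/def2-SVP in the gas phase, unless something else is named, and a barrier is counted from the minimum at the reactant end of the path. According to the calculation, from the hydrogen member to the amino member the barrier in electronic energy above the minimum at the reactant end of the path at ωB97M-V/def2-TZVP//B3LYP-D3(BJ)/def2-SVP in the gas phase goes down by 9.7 kcal/mol, from 64.7 kcal/mol to 55.0 kcal/mol.

Now the transition states, and here by bond order is meant the Wiberg bond order in the IAO basis, by charge the IAO charge, at B3LYP-D3(BJ)/def2-SVP. The bond to ask about at the outset is C9-C5, the one attached to the changed carbon. For it, the share of its change in bond order that C9-C5 has made at the transition state of the hydrogen member, 63%, is smaller than that at the transition state of the amino member, 75%.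

Next the hydrogen transfer. On the nitrogen side, the share of its change in bond order that N8-H8 has made at the transition state of the amino member, 38%, is smaller than that at the transition state of the hydrogen member, 56%. On the carbon side, the share of its change in bond order that C4-H8 has made at the transition state of the amino member, 33%, is smaller than that at the transition state of the hydrogen member, 51%. Within each member the two bonds to H8 can be set against each other: N8-H8 and C4-H8 are about equally far along at the transition state of the hydrogen member, and at the transition state of the amino member, N8-H8 and C4-H8 are about equally far along. Against the carbon-carbon bond of the amino member, at the transition state of the amino member, C4-H8 is less advanced than C9-C5, and at the transition state of the amino member, N8-H8 is less advanced than C9-C5.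

Where does the charge sit? At the substituted carbon, the charge on C9 at the transition state of the amino member, 0.13 e, is more positive than that at the transition state of the hydrogen member, -0.13 e. At its departing neighbour, the charge on C5 at the transition state of the hydrogen member, -0.03 e, is more positive than that at the transition state of the amino member, -0.09 e. At the carbon receiving the hydrogen, the charge on C4 at the transition state of the amino member, -0.26 e, is more negative than that at the transition state of the hydrogen member, -0.22 e.

As for where the step ends, the reaction energy in electronic energy between the minima at the two ends of the path at ωB97M-V/def2-TZVP//B3LYP-D3(BJ)/def2-SVP in the gas phase for the hydrogen member, 31.9 kcal/mol, is higher than that for the amino member, 12.4 kcal/mol.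

Which bond's progress goes along with the barrier in this pair?

In this pair the lower barrier in electronic energy above the minimum at the reactant end of the path at ωB97M-V/def2-TZVP//B3LYP-D3(BJ)/def2-SVP in the gas phase goes with the larger share of its change in bond order that C9-C5 has made at the transition state.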